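I start from the drawing: `CS(=O)(=O)[N:7]=[N+:9]=[N-:5].FC(F)(F)OC[C:6]#[CH:4]>>CS(=O)(=O)[n:7]1[n:9][n:5][c:6](COC(F)(F)F)[cH:4]1`. The forecaster reasoned that the methanesulfonyl group on N7 would pull electron density out of the azide. I fix the names before going on. The step drawn here, read from left to right, is a 1,3-dipolar cycloaddition of an azide to an alkyne. Partner A is `CS(=O)(=O)[N:7]=[N+:9]=[N-:5]`, which bears N5, N7 and N9, and partner B is `[CH:4]#[C:6]COC(F)(F)F`, which bears C4 and C6.

I read the atoms off the drawing. N7 carries the methanesulfonyl group. N5 is the terminal nitrogen of the azide, and N9 sits between N5 and N7. C4 is the terminal carbon of the triple bond. C6 is the internal carbon, and it bears the trifluoromethoxymethyl group. Two bonds must form: N7-C4 and N5-C6. The product ring has five atoms, three nitrogens and two carbons.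

Back to the forecaster's line of thought. The forecaster reasoned that this pull would lower the empty orbital of the azide. It reasoned that the azide would then be a far better partner for an ordinary alkyne than an alkyl azide would be. The forecaster expected the trifluoromethoxymethyl group to dampen the alkyne slightly as a donor. The forecaster judged that N5 would reach C6 without difficulty. The forecaster expected a barrier below that of a plain alkyl azide with an unactivated alkyne.

Then the geometry. The forecaster expected N7-C4 to be the shorter of the two forming bonds. It reasoned that C4 would be the better nucleophilic site, and it mistook N7 for the better electrophile, which in an azide is the terminal nitrogen, N5. The forecaster expected N5-C6 to stay slightly longer. The forecaster reasoned that both distances would remain distant from the final ring values. The forecaster concluded that the transition state would be central.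

I will check this one item at a time. Geometry comes before energy for me.

I go to the saddle point and take one bond. The optimised structure has N7-C4 measuring 2.12 Å at the transition state. The forecast of 2.18 Å for N7-C4 is 0.06 Å longer than the calculated value and counts as a hit.

Now the other new bond. The saddle point has N5-C6 measuring 2.23 Å. The forecast of 2.28 Å for N5-C6 is 0.05 Å longer than the calculated value and counts as a hit. Set side by side, N5-C6 at the transition state, 2.23 Å, is longer than N7-C4, 2.12 Å. The product has N7-C4 measuring 1.36 Å at the product end of the path and N5-C6 measuring 1.37 Å.

I need one more measure of these bonds. By bond order is meant the Wiberg bond order in the IAO basis, by charge the IAO charge, at B3LYP-D3(BJ)/def2-SVP. The new bonds carry a bond order of 0.31 for N7-C4 at the transition state and a bond order of 0.29 for N5-C6. The azide and the triple bond have their own bonds to watch, and here I note a bond order of 2.18 for N9-N5 and a bond order of 2.52 for C4-C6.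

How far has each new bond come? N7-C4 has covered 24% of the way to its product bond order. N5-C6 has covered 22% of the way to its product bond order. On average the two forming bonds stand at 23% of their change in bond order. The blind forecast that the transition state would be central does not hold: this is an early transition state.

I turn to the path itself. The path runs in one stage. Along the path N7-C4 and N5-C6 change together.

Now the energy side. What follows is electronic energy at ωB97M-V/def2-TZVP on geometries from B3LYP-D3(BJ)/def2-SVP in the gas phase, with each barrier counted from the separated molecules, wherever nothing else is named. From one side of the drawing to the other, the calculation gives a -68.1 kcal/mol reaction energy between the separate, relaxed molecules of the two sides, in electronic energy at ωB97M-V/def2-TZVP//B3LYP-D3(BJ)/def2-SVP in the gas phase.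

Next the frontier orbitals. The gap from the HOMO of partner A to the LUMO of partner B at B3LYP-D3(BJ)/def2-SVP, 8.3 eV, is larger than the gap from the HOMO of partner B to the LUMO of partner A at B3LYP-D3(BJ)/def2-SVP, 5.9 eV.

What does it cost to bend each molecule into its shape at the saddle point? The electronic distortion energy of partner A at B3LYP-D3(BJ)/def2-SVP in the gas phase, 23.7 kcal/mol, is larger than that of partner B, 8.3 kcal/mol. I write the balance down in one line. The 23.7 kcal/mol of electronic energy to distort partner A, the 8.3 kcal/mol of electronic energy to distort partner B and the electronic interaction energy of -19.0 kcal/mol between them add up to the barrier of 13.0 kcal/mol in electronic energy above the separated molecules at B3LYP-D3(BJ)/def2-SVP in the gas phase.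

One height remains, and it is the one I have been after. The calculation arrives at a barrier of 19.5 kcal/mol above the separated molecules, in electronic energy at ωB97M-V/def2-TZVP//B3LYP-D3(BJ)/def2-SVP in the gas phase. The blind forecast of 20.0 kcal/mol for the barrier in electronic energy above the separated molecules at ωB97M-V/def2-TZVP//B3LYP-D3(BJ)/def2-SVP in the gas phase lies 0.5 kcal/mol over the calculated value and counts as a hit.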